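`[CH:6]#[N+:4][CH2-:9].C[C:5]#[C:3]c1ccccn1`

Two bonds have to be made here, C6-C3 and C9-C5, and as drawn none has to be broken: every atom of both partners ends up in the one molecule. Let us write the whole thing on the board: `[CH:6]#[N+:4][CH2-:9].C[C:5]#[C:3]c1ccccn1>>C[C:5]1=[C:3](c2ccccn2)[CH:6]=[N:4][CH2:9]1`. As drawn, from left to right, this step is a 1,3-dipolar cycloaddition of a nitrile ylide to an alkyne.

Take the left partner, `[CH:6]#[N+:4][CH2-:9]`. C6 carries one hydrogen and is joined by a triple bond to N4, which bears the formal positive charge. N4 is joined by a single bond to C9, a methylene end with the formal negative charge. So C6, N4 and C9 form a chain, and its two carbon ends are the atoms that take on new partners. The other partner, `C[C:5]#[C:3]c1ccccn1`, has its triple bond between C3 and C5. C5 carries the methyl group, and C3 carries the pyridine ring, attached through the ring carbon next to the ring nitrogen. Now we read the pairing in the labels: C6 goes to C3, the carbon with the ring, and C9 goes to C5, the carbon with the methyl group. The right side, `C[C:5]1=[C:3](c2ccccn2)[CH:6]=[N:4][CH2:9]1`, holds a five-membered ring that runs C3, C5, C9, N4, C6 and back to C3. In that drawing C6-N4 is a double bond where the left side has a triple bond, and the same goes for C3-C5.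

We agree on our terms: the level is B3LYP-D3(BJ)/def2-SVP in the gas phase and the energies are given in electronic energy, unless something else is named; a barrier is counted from the complex of the two partners. For the bonds, bond orders are Wiberg bond orders in the IAO basis and charges are IAO charges.

Let us read the two gaps, C6-C3 and C9-C5, at a point near the start of the stretch. At 1% of the stretch of the path in which the bonds change the electronic energy at B3LYP-D3(BJ)/def2-SVP in the gas phase is 12.2 kcal/mol above the complex of the two partners, with C6-C3 at 2.67 Å (bond order 0.06), C9-C5 at 2.89 Å (0.05).

How high is the barrier? The calculation finds a barrier in electronic energy above the complex of the two partners at B3LYP-D3(BJ)/def2-SVP in the gas phase that comes to 14.9 kcal/mol. Right beside it stands a barrier in electronic energy above the complex of the two partners at ωB97M-V/def2-TZVP//B3LYP-D3(BJ)/def2-SVP in the gas phase that comes to 14.8 kcal/mol.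

Where does the transition state lie on the stretch? The transition state lies at 26% of the stretch of the path in which the bonds change.

And how far have C6-C3 and C9-C5 come there in bond order? The two forming bonds have made 18% of their change in bond order at the transition state, on average: by that measure (under 40% early, over 60% late) it is early; where it lies on the way, in per cent of the stretch, is another measure. The path has a single stage.

We read C6-C3 and C9-C5 once more, past the transition state. At 49% of the stretch of the path in which the bonds change the electronic energy at B3LYP-D3(BJ)/def2-SVP in the gas phase is 6.8 kcal/mol above the complex of the two partners, with C6-C3 at 2.10 Å (bond order 0.50), C9-C5 at 2.34 Å (0.47).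

At 49% of that stretch the path is not yet at its end: the energy there lies 91.5 kcal/mol above the minimum at the product end of the path. The step as a whole has a reaction energy of -84.7 kcal/mol in electronic energy between the minima at the two ends of the path at B3LYP-D3(BJ)/def2-SVP in the gas phase.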